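As drawn, the six-membered ring of `C[c:3]1[n:5][cH:9][cH:11][n:6][n:8]1` runs through C3, N5, C9, C11, N6 and N8. C3 carries the methyl group and stands between the two nitrogens N5 and N8. C11 lies opposite C3 in the ring, carries a hydrogen and stands between C9 and N6. C9 also carries a hydrogen and is joined to N5. In `[CH2:1]=[CH:10]C1CCC1`, the double bond joins C1, a methylene end, to C10, which bears the cyclobutyl ring.

The step joins these two molecules at both ends of the double bond. C3-C1 forms and C11-C10 forms, so two new bonds close a bicyclic adduct, `C[C@:3]12[CH2:1][C@H:10](C3CCC3)[C@H:11]([CH:9]=[N:5]1)[N:6]=[N:8]2`. In that product, N8-N6 rises to a double bond and N5-C9 rises to a double bond. C1-C10 drops to a single bond, and so do C3-N8, N6-C11, C3-N5 and C9-C11.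

From these structures the forecaster reasoned that the ring should be the electron-poor partner because of its three nitrogens. It expected the polarity to run from the alkene toward the ring. It thought C3 should be the most electron-poor terminus, and it thought the unsubstituted end C1 should be the best match for that carbon. The forecaster expected C3-C1 to change before C11-C10, with the cyclobutyl group on C10 delaying the second bond. The forecaster reasoned that one advanced bond and one delayed bond would average to a central transition state. It expected no intermediate to intervene, and it expected a path in one stage. The forecaster reasoned that the lack of strong activation on either partner should show in the height of the barrier, and it guessed a figure for that height.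

The path can now be followed from the reactant end to the product end. Unless something else is named, an energy here is an electronic energy at B3LYP-D3(BJ)/def2-SVP in the gas phase, and a barrier is counted from the complex of the two partners. The bond orders are of Wiberg's kind, in the IAO basis.

The two distances between the partners are the things to watch on the climb. 23% into the stretch of the path in which the bonds change, the electronic energy at B3LYP-D3(BJ)/def2-SVP in the gas phase stands at 13.9 kcal/mol above the complex of the two partners; C3-C1 is 2.41 Å long (bond order 0.12), C11-C10 is 2.47 Å long (0.11).

The next place to look at is the saddle point, and the transition state lies at 54% of the stretch of the path in which the bonds change. For its height, the calculation gives a 20.8 kcal/mol barrier in electronic energy above the complex of the two partners at B3LYP-D3(BJ)/def2-SVP in the gas phase. Beside it stands a 22.4 kcal/mol barrier in electronic energy above the complex of the two partners at ωB97M-V/def2-TZVP//B3LYP-D3(BJ)/def2-SVP in the gas phase. The blind forecast of 27.0 kcal/mol for the barrier in electronic energy above the complex of the two partners at B3LYP-D3(BJ)/def2-SVP in the gas phase was 6.2 kcal/mol too high.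

As to the place of the saddle point on the path, the blind forecast that the transition state would be central holds: judged by how far the bond changes have come, the transition state is central. How do the two new bonds compare there? At the transition state, C3-C1 and C11-C10 are about equally far along. Over the whole stretch, C3-C1 is half changed at 58% of the stretch of the path in which the bonds change, and C11-C10 is half changed at 60% of that stretch. Concerning their sequence, the blind forecast that C3-C1 would change before C11-C10 along the path stays open: the calculation does not settle it.

Toward the product end, the same pair of bonds remains the thing to look at. 97% into the stretch of the path in which the bonds change, the electronic energy at B3LYP-D3(BJ)/def2-SVP in the gas phase stands at 3.1 kcal/mol below the complex of the two partners; C3-C1 is 1.65 Å long (bond order 0.89), C11-C10 is 1.72 Å long (0.85). For the course of the path as a whole, the blind forecast that the path would run in one stage holds: along the path the bonds change in one stage.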